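On the board we have `F/[CH:5]=[CH:9]/[CH:8]=[CH2:3].Fc1c(F)c(F)c(C[CH:7]=[O:4])c(F)c1F>>Fc1c(F)c(F)c(C[C@@H:7]2[CH2:3][CH:8]=[CH:9][C@@H:5](F)[O:4]2)c(F)c1F`. Fluorine sits on C5, at one end of the diene, and C3 at the other end is a bare methylene. C7 is the aldehyde carbon, bonded to O4 and to a methylene that carries the pentafluorophenyl ring. As drawn, from left to right, this step is a hetero-Diels-Alder reaction of a diene with a heterodienophile. Two bonds form, C3-C7 and C5-O4, and in the product they close a six-membered ring that holds O4. C7-O4 drops to a single bond, C3-C8 and C9-C5 drop to single bonds, and C8-C9 rises to a double bond.

The forecaster reasoned that the pentafluorophenyl ring would pull on the carbonyl only inductively from one methylene away. The forecaster argued that fluorine on C5 would mildly deactivate the diene toward such a carbonyl. The forecaster expected a barrier above that of an alkene partner because the carbon-oxygen pi bond would be strong and poorly matched in energy with a neutral diene. The forecaster judged that trading two pi bonds for two sigma bonds would release energy. It expected a further gain from oxygen and fluorine sharing C5. It expected lost diene conjugation to take some of that back.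

Now we need energies. What follows is electronic energy at ωB97M-V/def2-TZVP on geometries from B3LYP-D3(BJ)/def2-SVP in the gas phase, with each barrier counted from the separated molecules, wherever nothing else is named. The climb to the exo saddle point, where the reacting atoms form a ring of six atoms, comes out as a 22.0 kcal/mol barrier in electronic energy above the separated molecules at ωB97M-V/def2-TZVP//B3LYP-D3(BJ)/def2-SVP in the gas phase. The blind forecast of 27.0 kcal/mol for the barrier in electronic energy above the separated molecules at ωB97M-V/def2-TZVP//B3LYP-D3(BJ)/def2-SVP in the gas phase proved 5.0 kcal/mol too high.

Zero-point energy is the next term on the board, and with it we write a 24.3 kcal/mol barrier in electronic energy with zero-point energy above the separated molecules at ωB97M-V/def2-TZVP//B3LYP-D3(BJ)/def2-SVP in the gas phase. The enthalpy of activation is the heat content of the saddle point minus that of the separated molecules, with vibrational and thermal motion included at constant pressure. The calculation arrives at a 23.3 kcal/mol barrier in enthalpy above the separated molecules at ωB97M-V/def2-TZVP//B3LYP-D3(BJ)/def2-SVP in the gas phase. Moving on to free energy, the harmonic treatment gives a 38.1 kcal/mol barrier in free energy (harmonic, 1 atm) above the separated molecules at ωB97M-V/def2-TZVP//B3LYP-D3(BJ)/def2-SVP in the gas phase. With the low modes handled differently, we note a 39.0 kcal/mol barrier in free energy (low modes after Grimme, 1 atm) above the separated molecules at ωB97M-V/def2-TZVP//B3LYP-D3(BJ)/def2-SVP in the gas phase. Then we move the standard state, which leaves a 36.2 kcal/mol barrier in free energy (harmonic, 1 M) above the separated molecules at ωB97M-V/def2-TZVP//B3LYP-D3(BJ)/def2-SVP in the gas phase for the harmonic treatment and a 37.1 kcal/mol barrier in free energy (low modes after Grimme, 1 M) above the separated molecules at ωB97M-V/def2-TZVP//B3LYP-D3(BJ)/def2-SVP in the gas phase for the other.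

Where does the step lead? The path closes with a reaction energy that comes to -32.9 kcal/mol in electronic energy between the minima at the two ends of the path at B3LYP-D3(BJ)/def2-SVP in the gas phase. Beside it we set a reaction energy that comes to -36.6 kcal/mol in electronic energy between the minima at the two ends of the path at ωB97M-V/def2-TZVP//B3LYP-D3(BJ)/def2-SVP in the gas phase. The separate molecules bring us to a reaction energy that comes to -37.6 kcal/mol in electronic energy between the separate, relaxed molecules of the two sides at ωB97M-V/def2-TZVP//B3LYP-D3(BJ)/def2-SVP in the gas phase. The blind forecast of -18.0 kcal/mol for the reaction energy in electronic energy between the separate, relaxed molecules of the two sides at ωB97M-V/def2-TZVP//B3LYP-D3(BJ)/def2-SVP in the gas phase proved 19.6 kcal/mol too high.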